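The reaction as drawn, `[BH3-:5][NH3+:7].C[C:9](C)=[N:6]c1cccc(Cl)c1>>[BH2:5][NH2:7].C[CH:9](C)[NH:6]c1cccc(Cl)c1`, places two methyl groups on C9 of the imine and a meta-chlorophenyl ring on N6, while its partner carries three hydrogens on B5 and three on N7. The step drawn here, read from left to right, is a transfer of two hydrogens from an amine borane to an imine. In the amine borane, B5 bears the formal negative charge and N7 the formal positive charge; H5 is one of the hydrogens on B5, and H7 is one of those on N7. In the imine, C9 and N6 share a double bond, and neither atom carries a hydrogen. Two bonds break and two form. H7-N7 breaks and H7 passes to N6, where H7-N6 forms. B5-H5 breaks and H5 passes to C9, where H5-C9 forms. C9-N6 drops to a single bond. Two neutral molecules stand on the right. One has two hydrogens on B5 and two on N7, with neither formal charge remaining. The other is an amine whose N6 holds the chlorophenyl ring and an isopropyl group built on C9. A solvent model enters by single points alone, on the geometries optimised in the gas phase; every barrier here is an electronic energy at B3LYP-D3(BJ)/def2-SVP; the zero of every barrier is the separated molecules. For this step the calculation gives a barrier of 5.4 kcal/mol in the gas phase and of 16.6 kcal/mol in a conductor-like polarizable continuum model of acetonitrile: the change of medium shifts the barrier by +11.2 kcal/mol. In the class as counted, 117 steps, eight of ten shifts lie from +6.9 kcal/mol to +11.1 kcal/mol, around a median of +9.4 kcal/mol; this step is one of the counted; it lies above that span. With a further step of the class in view, the barrier in the conductor-like model of acetonitrile is estimated as the one in the gas phase plus 9.4 kcal/mol; the margin on that is 2.5 kcal/mol (so far does the span reach from its median); the margin is on the shift alone, not on how true the continuum model is. With this step's own numbers the rule reads 5.4 kcal/mol plus 9.4 kcal/mol, or 14.8 kcal/mol, beside 16.6 kcal/mol computed in the conductor-like model of acetonitrile, so that 1.8 kcal/mol lies between the two, inside the margin; with nothing added the gap would be 11.2 kcal/mol; the margin goes by the span's longer side, so a step past the end that lies nearer the median may still be inside it. This step's gas-phase barrier is better taken from ωB97M-V/def2-TZVP, which on the same geometries gives 12.5 kcal/mol.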